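Let us begin with what the board shows. In `CS[Si:4]C` the silicon Si4 carries just a methyl group and a methylthio group, and in `C[SiH:8](C)C` the silicon Si8 carries three methyl groups and the hydrogen H8. The right-hand side is `CS[Si@H:4](C)[Si:8](C)(C)C`, where Si4 holds the methyl group, the methylthio group, Si8 and the former H8. So we read off the changes: the Si4-Si8 bond forms, the Si4-H8 bond forms, and the Si8-H8 bond breaks.

The step drawn here, read from left to right, is an insertion of a silylene into the Si-H bond of a hydrosilane. The silylene in this step bears a group bonded through sulfur on its silicon.

The forecaster reasoned that Si4 would hold a lone pair and an empty p orbital at one center. It reasoned that the empty p orbital would reach toward the Si8-H8 bond and that H8 would slide over to Si4 while bridging the two silicon atoms. The forecaster expected the lone pair on Si4 to swing in only then and build the Si4-Si8 bond. On that picture Si8-H8 should change before Si4-Si8, and the path should run in two stages, hydrogen transfer and then silicon-silicon bonding. The forecaster argued that sulfur would donate a lone pair into the empty p orbital on Si4 and blunt its electrophilicity. That donation should set the height of the barrier above the complex of the two partners. The forecaster expected an early transition state because two strong bonds would form for the loss of one.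

For the walk along the path, what follows is electronic energy at B3LYP-D3(BJ)/def2-SVP in the gas phase wherever nothing else is named, with each barrier counted from the complex of the two partners. For the bonds, by bond order is meant the Wiberg bond order in the IAO basis, by charge the IAO charge.

Let us stop at H8 and its two silicon neighbours, Si4 and Si8: at 24% of the stretch of the path in which the bonds change the electronic energy at B3LYP-D3(BJ)/def2-SVP in the gas phase is 7.1 kcal/mol above the complex of the two partners, with Si4-Si8 at 2.84 Å (bond order 0.20), Si4-H8 at 1.82 Å (0.30), Si8-H8 at 1.53 Å (0.63).

Where does the transition state lie? The transition state lies at 66% of the stretch of the path in which the bonds change. The blind forecast that the transition state would be early does not hold: judged by how far the bond changes have come at the transition state, 57% on average (under 40% early, over 60% late), the transition state is central; the per cent of the stretch says where it lies on the way, which is another measure.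

For the height of this saddle point the calculation gives a barrier in electronic energy above the complex of the two partners at ωB97M-V/def2-TZVP//B3LYP-D3(BJ)/def2-SVP in the gas phase that comes to 10.6 kcal/mol. Beside it stands a barrier in electronic energy above the complex of the two partners at B3LYP-D3(BJ)/def2-SVP in the gas phase that comes to 13.9 kcal/mol. The blind forecast of 9.0 kcal/mol for the barrier in electronic energy above the complex of the two partners at B3LYP-D3(BJ)/def2-SVP in the gas phase lies 4.9 kcal/mol under the calculated value.

Do the three bonds change together or one after the other? The blind forecast that the path would run in two stages does not hold: along the path the bonds change in one stage. On the sequence, the forecast that Si8-H8 would change before Si4-Si8 along the path stays open: the calculation does not settle it. Si4-Si8 reaches half of its change at 61% of the stretch of the path in which the bonds change, Si4-H8 reaches half of its change at 62% of that stretch, and Si8-H8 reaches half of its change at 64% of that stretch.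

We stay with Si8-H8 and its neighbours Si4-H8 and Si4-Si8: at 75% of the stretch of the path in which the bonds change the electronic energy at B3LYP-D3(BJ)/def2-SVP in the gas phase is 13.1 kcal/mol above the complex of the two partners, with Si4-Si8 at 2.41 Å (bond order 0.68), Si4-H8 at 1.60 Å (0.72), Si8-H8 at 1.93 Å (0.22).

At 75% of that stretch the path is not yet at its end: the energy there lies 42.9 kcal/mol above the minimum at the product end of the path. The calculation gives a reaction energy of -29.8 kcal/mol in electronic energy between the minima at the two ends of the path at B3LYP-D3(BJ)/def2-SVP in the gas phase.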